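The case is a unimolecular rearrangement, `[H]/N=[C:9](/O)[C:5](C)(C)[C:7](N)=[O:1]>>[H]/N=[C:9](/O)[O:1][C:7](N)=[C:5](C)C`. In the reactant `[H]/N=[C:9](/O)[C:5](C)(C)[C:7](N)=[O:1]` the carbon C5 is quaternary. It carries two methyl groups, the carbon C9 and the carbon C7. C9 bears a hydroxyl group and an imino nitrogen with its hydrogen. C7 belongs to a primary amide, with an amino group and the doubly bonded oxygen O1. In the product `[H]/N=[C:9](/O)[O:1][C:7](N)=[C:5](C)C` C9 has kept both of its heteroatom groups but is now attached to O1. C9-O1 forms and C5-C9 breaks. As drawn, C5-C7 rises to a double bond and C7-O1 drops to a single bond. The reacting atoms C9, C5, C7 and O1 form a ring of four atoms at the transition state.

What would one anticipate from these drawings alone? The forecaster reasoned that nothing else is exchanged, so the shift should pass through a single transition state with no intermediate or shoulder. The forecaster argued that a migrating carbon should bridge the two ends of a four-centre arrangement with poor overlap, so the barrier should be costly. It reasoned that the methyl groups, the amino group on C7 and the acyl-like character of C9 would ease this somewhat. The forecaster thought that trading the carbonyl group for a carbon-carbon double bond should cost energy, so the product side would lie above the reactant and the transition state would be late. The forecaster judged C5-C9 to be long and weak relative to the forming bond, so C5-C9 was expected to stretch before O1 came close to C9.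

Two conventions are needed for the path itself. On the energies, what follows is electronic energy at B3LYP-D3(BJ)/def2-SVP in the gas phase wherever nothing else is named, with each barrier counted from the minimum at the reactant end of the path. On the bonding, bond orders are Wiberg bond orders in the IAO basis.

The place to look on the way up is the pair of contacts at C9, one to the carbon it leaves and one to the oxygen it joins. In the computed path, at 26% of the stretch of the path in which the bonds change the electronic energy at B3LYP-D3(BJ)/def2-SVP in the gas phase is 52.2 kcal/mol above the minimum at the reactant end of the path, with C9-O1 at 1.93 Å (bond order 0.19), C5-C9 at 1.81 Å (0.76).

The same two contacts are then worth inspecting at the top of the profile, where at 53% of that stretch the energy is 73.7 kcal/mol, with C9-O1 at 1.62 Å (bond order 0.61), C5-C9 at 2.05 Å (0.39). The optimised saddle point defines a 73.7 kcal/mol barrier in electronic energy above the minimum at the reactant end of the path at B3LYP-D3(BJ)/def2-SVP in the gas phase. A single-point evaluation on the same geometries yields a 74.0 kcal/mol barrier in electronic energy above the minimum at the reactant end of the path at ωB97M-V/def2-TZVP//B3LYP-D3(BJ)/def2-SVP in the gas phase.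

What remains is to set these results against the four questions posed at the outset. Regarding the height, the blind forecast of 52.0 kcal/mol for the barrier in electronic energy above the minimum at the reactant end of the path at B3LYP-D3(BJ)/def2-SVP in the gas phase came out 21.7 kcal/mol too low. The blind forecast that C5-C9 would change before C9-O1 along the path does not hold: along the path C5-C9 and C9-O1 change together. As to where the saddle point sits, the forecast that the transition state would be late does not hold: judged by how far the bond changes have come, the transition state is central. Finally, for the form of the profile, the forecast that the path would run in one stage holds: the path runs in one stage.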